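Six atoms make up the ring in which the bonds change, and the reaction as drawn holds them: `N#C/[CH:4]=[CH:6]/[CH:8]=[CH2:1].CN(C)C(=O)[C:2]#[CH:5]>>CN(C)C(=O)[C:2]1=[CH:5][CH2:1][CH:8]=[CH:6][C@@H:4]1C#N`. Along that ring run C1, C8, C6 and C4 of the chain, then C2 and C5 of the alkyne. Two bonds form, C1-C5 and C4-C2. C8-C6 rises to a double bond. C1-C8 and C6-C4 each drop to a single bond. C5-C2 is drawn triple on the left and double on the right. The cyano group stays on C4, and the dimethylamide group stays on C2.

The step drawn here, read from left to right, is a Diels-Alder reaction with an alkyne as the dienophile. Turning an acyl group about its bond to the alkyne carbon can give more than one saddle point, and only one of them is given here, so its barrier is not shown to be the lowest; a check of eight reactions of amide, aldehyde, trifluoromethyl ketone and diester alkynes (b3lyp-d3bj with def2-svp, up to five starts each) found two to four, the two lowest about the same in height on six, close on two.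

How far above the two separated molecules does this saddle point stand, and does that height stay one number when the kind of energy or the method is exchanged? Here the level is ωB97M-V/def2-TZVP//B3LYP-D3(BJ)/def2-SVP in the gas phase, energies are told in electronic energy and a barrier is measured from the separated molecules, save where something else is named. On that footing the calculation finds a barrier that comes to 17.5 kcal/mol above the separated molecules, in electronic energy at ωB97M-V/def2-TZVP//B3LYP-D3(BJ)/def2-SVP in the gas phase.

Which kind of energy stands behind that figure? Zero-point energy brings a barrier that comes to 18.8 kcal/mol above the separated molecules, in electronic energy with zero-point energy at ωB97M-V/def2-TZVP//B3LYP-D3(BJ)/def2-SVP in the gas phase. For enthalpy the saddle point has a barrier that comes to 18.1 kcal/mol above the separated molecules, in enthalpy at ωB97M-V/def2-TZVP//B3LYP-D3(BJ)/def2-SVP in the gas phase. The next kind is free energy, with a barrier that comes to 32.1 kcal/mol above the separated molecules, in free energy (harmonic, 1 atm) at ωB97M-V/def2-TZVP//B3LYP-D3(BJ)/def2-SVP in the gas phase. The treatment of the low modes then yields a barrier that comes to 32.7 kcal/mol above the separated molecules, in free energy (low modes after Grimme, 1 atm) at ωB97M-V/def2-TZVP//B3LYP-D3(BJ)/def2-SVP in the gas phase.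

What does the standard state contribute? The standard state of a free energy for dissolved species is the fixed concentration at which each of them is counted. On that reference the saddle point stands at a barrier that comes to 30.2 kcal/mol above the separated molecules, in free energy (harmonic, 1 M) at ωB97M-V/def2-TZVP//B3LYP-D3(BJ)/def2-SVP in the gas phase. Its counterpart with the low modes treated in the same way is a barrier that comes to 30.8 kcal/mol above the separated molecules, in free energy (low modes after Grimme, 1 M) at ωB97M-V/def2-TZVP//B3LYP-D3(BJ)/def2-SVP in the gas phase.

And the method? Here the structures stay fixed while the energy is evaluated anew. Keeping the structures of the saddle point and of the minima on both sides as B3LYP-D3(BJ)/def2-SVP gave them, the barrier in electronic energy above the separated molecules in the gas phase is 10.7 kcal/mol at B3LYP-D3(BJ)/def2-SVP, 16.8 kcal/mol at M06-2X/def2-TZVP, 15.3 kcal/mol at ωB97X-D/def2-SVP, 18.3 kcal/mol at ωB97X-D/def2-TZVP and 17.5 kcal/mol at ωB97M-V/def2-TZVP. Read against the method that made the geometries, going from B3LYP-D3(BJ)/def2-SVP to ωB97X-D/def2-SVP//B3LYP-D3(BJ)/def2-SVP, in electronic energy in the gas phase, raises the barrier, counted from the separated molecules, by 4.6 kcal/mol. On the same footing, going from B3LYP-D3(BJ)/def2-SVP to M06-2X/def2-TZVP//B3LYP-D3(BJ)/def2-SVP, in electronic energy in the gas phase, raises the barrier, counted from the separated molecules, by 6.1 kcal/mol. Likewise, going from B3LYP-D3(BJ)/def2-SVP to ωB97X-D/def2-TZVP//B3LYP-D3(BJ)/def2-SVP, in electronic energy in the gas phase, raises the barrier, counted from the separated molecules, by 7.6 kcal/mol.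

Where does the step lead? The method of the geometries reports a reaction energy that comes to -53.0 kcal/mol between the minima at the two ends of the path, in electronic energy at B3LYP-D3(BJ)/def2-SVP in the gas phase. The step ends with a reaction energy that comes to -55.5 kcal/mol between the minima at the two ends of the path, in electronic energy at ωB97M-V/def2-TZVP//B3LYP-D3(BJ)/def2-SVP in the gas phase.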